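The question is which bonds change, and between which atoms, in the step `CN(C=O)[C:6](O)([OH:8])[CH3:2]>>CN(C=O)[C:6](O)=[O:8].[CH4:2]`, and what barrier the calculation gives for it. The reacting carbon C6 bears four groups by single bonds: the methyl group C2, the hydroxyl group made of O8 and H8, a second hydroxyl group that carries no label, and a nitrogen. That nitrogen in turn bears a methyl group and a formyl group. C6 therefore has three heteroatoms and one carbon as neighbours, and no hydrogen of its own. The reactant is one neutral molecule, with no ring and no formal charge. What is called its class here: steps of two public data sets, computed anew, whose bonds form, break and change in order between the same elements and in the same pattern as this one's. The equation holds one reactant and two products, and no second molecule takes part. O8 and C2 are both joined to C6, so H8 stands on one neighbour of C6 and is taken up by another. The O8-H8 bond breaks and the C2-H8 bond forms, which carries the hydrogen from oxygen to the methyl carbon. The C6-C2 bond breaks in the same step, and this detaches C2 from the rest of the molecule. At the saddle point C6, O8, H8 and C2 form a ring of four atoms. The unlabelled hydroxyl group, the nitrogen, the methyl group on that nitrogen and the formyl group hold no bond that changes as drawn. In the products the C6-O8 bond rises to a double bond, and C6 now has three neighbours: O8, the unlabelled hydroxyl group and the nitrogen. C2 now bears four hydrogens, the former H8 among them, as methane. The geometries come from B3LYP-D3(BJ)/def2-SVP; the barriers, electronic energies in the gas phase, count from the minimum at the reactant end of the path. This step's barrier reads 65.9 kcal/mol at B3LYP/def2-SVP and 66.0 kcal/mol at B3LYP-D3(BJ)/def2-SVP, a move by +0.1 kcal/mol. Over 194 steps of the class, computed alike, that change has a median of 0.0 kcal/mol; its middle eight tenths run from -0.4 kcal/mol to +0.4 kcal/mol: this step lies inside that span. The class's median move, 0.0 kcal/mol, is small: what counts on a next step of this class computed alike is the allowance: the barrier at B3LYP/def2-SVP with the median added came within 0.4 kcal/mol of the barrier at B3LYP-D3(BJ)/def2-SVP in eight of ten or more of these steps. On this step itself 65.9 kcal/mol with the median added gives 65.9 kcal/mol, 0.1 kcal/mol from the 66.0 kcal/mol at B3LYP-D3(BJ)/def2-SVP: within that allowance; taken as it is, the barrier at B3LYP/def2-SVP misses that at B3LYP-D3(BJ)/def2-SVP by 0.1 kcal/mol; this step is one of the 194 steps counted.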